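Four bonds are made or broken in this step, and the drawing shows all of them: `ON[C:5](C[NH:9][CH2:2][CH3:8])=[O:4]>>ON[C:5]1([OH:4])C[NH:9]1.[CH2:8]=[CH2:2]`. The starting material is an N-hydroxy amide whose carbonyl group carries a methylene, and that methylene carries an ethylamino group. The products are ethylene and a three-membered ring of one nitrogen and two carbons, bearing a hydroxyl group and the hydroxyamino group on one ring carbon. N9-C5 forms, O4-H8 forms, C8-H8 breaks, C2-N9 breaks. The carbonyl double bond is drawn single in the product, and the ethyl carbon-carbon bond is drawn double in ethylene. For the ethylene and the ring compound, where the path ends, the product molecules lie side by side in one complex.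

Atom by atom, the IAO charge, at B3LYP-D3(BJ)/def2-SVP, in e at the reactant end of the path, then at the transition state, then at the product end: C5 0.41, 0.42, 0.40; O4 -0.46, -0.54, -0.52; H8 0.13, 0.29, 0.34; C8 -0.39, -0.57, -0.28; C2 -0.12, -0.11, -0.28; N9 -0.39, -0.27, -0.45.

H8 is one of the three hydrogens of the terminal methyl group of the ethyl chain, and in the product it is the hydrogen of the new hydroxyl group on the ring. The calculation shows that on the way to the transition state H8 has become more positive by 0.16 e: the largest such shift among the named atoms. C8 is the methyl carbon that holds H8 in the starting material, and N9 is the amine nitrogen between the ethyl chain and the methylene next to the carbonyl group. For these two atoms, C8 is more negative at the transition state than at either end of the path: by 0.18 e than at the reactant end, by 0.29 e than at the product end; N9 is more positive at the transition state than at either end of the path: by 0.12 e than at the reactant end, by 0.18 e than at the product end.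

The Wiberg bond orders (IAO basis, at B3LYP-D3(BJ)/def2-SVP) of the bonds that change, at the same three places in the same order: N9-C5 0.04, 0.78, 0.95; O4-H8 0.00, 0.54, 0.82; C8-H8 0.96, 0.32, 0.02; C2-N9 1.01, 0.56, 0.01; C5-O4 1.75, 1.14, 0.99; C2-C8 1.02, 1.34, 2.00.

N9-C5 joins the amine nitrogen to the carbonyl carbon and closes the small ring, and C2-N9 is the bond that ties the ethyl chain to that nitrogen. By the computed orders, among the bonds that form or break the one furthest along at the transition state is N9-C5, which forms, at 82% of its change in bond order; the one least far along is C2-N9, which breaks, at 45%. C8-H8 is the bond of the methyl group whose hydrogen ends up on the carbonyl oxygen O4. At the saddle point, where the reacting atoms form a ring of six, the transition state has a single imaginary frequency of 922i cm-1; of the stretching of the four forming and breaking bonds in that mode C8-H8 makes up the largest share, 55%. As to where the methyl carbon, the amine nitrogen and the migrating hydrogen sit, C8 is an end of neither N9-C5 nor C2-N9; N9 is an end of both N9-C5 and C2-N9; H8 is an end of neither N9-C5 nor C2-N9. For splitting ethylene off the amine nitrogen in this way the calculation gives an 84.6 kcal/mol barrier in electronic energy above the minimum at the reactant end of the path at ωB97M-V/def2-TZVP//B3LYP-D3(BJ)/def2-SVP in the gas phase.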